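What stands at the reacting atoms in `COC(=O)[C:8]([C:6](C1OCCO1)=[CH2:9])=[N+:7]=[N-:4]>>COC(=O)[C:8]1=[C:6](C2OCCO2)[CH2:9][N:4]=[N:7]1`? As drawn, from left to right, this step is a 1,5-electrocyclisation of a vinyldiazo compound to a 3H-pyrazole.

The reactant carries its diazo group on C8: C8 is bonded to N7, which bears the formal positive charge, and N7 is bonded to the terminal N4, which bears the formal negative charge. C8 also carries the methyl ester group and is bonded to C6. C6 carries a dioxolane ring, attached through the ring carbon between the two oxygens, and is double-bonded to C9, a methylene end with two hydrogens.

Which bonds change? C9-N4 forms and joins the methylene end to the terminal nitrogen. C6-C8 rises to a double bond, and C9-C6 and C8-N7 drop to single bonds.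

What is new in the product? A five-membered ring of C8, C6, C9, N4 and N7 has closed, and the formal charges are gone. C9 is now a ring methylene bonded to N4, and the carbon-carbon double bond of the ring carries the ester group at C8 and the dioxolane ring at C6.

Geometries from B3LYP-D3(BJ)/def2-SVP; on them electronic energies in the gas phase, barriers from the reactant at its lowest located minimum. The barrier of this step: 31.4 kcal/mol at B3LYP/def2-SVP; 31.7 kcal/mol at B3LYP-D3(BJ)/def2-SVP; the move, +0.3 kcal/mol. The class's own record, 65 steps computed alike: a median move of -0.3 kcal/mol, eight of ten from -0.7 kcal/mol to -0.1 kcal/mol: this step lies over the upper end of that span. In the median the class hardly moves, by -0.3 kcal/mol: what matters is the allowance; for a next step computed alike expect the barrier at B3LYP-D3(BJ)/def2-SVP within 0.4 kcal/mol of its barrier at B3LYP/def2-SVP plus the class's median: it held in eight of ten or more of these steps. If nothing is added, this step's barrier at B3LYP/def2-SVP is 0.3 kcal/mol off the one at B3LYP-D3(BJ)/def2-SVP; adding the median gives 31.1 kcal/mol and leaves 0.6 kcal/mol: outside the allowance; for this one step adding the median widens the miss. The 65 steps counted include this step.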